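Let us begin with the ring of atoms in which the bonds change, and for that we put the step on the board: `COC(=O)[C:6](C#N)=[N+:5]=[N-:9].C[C:4](C)=[N:2]CC#N>>COC(=O)[C@@:6]1(C#N)[N:5]=[N:9][N:2](CC#N)[C:4]1(C)C`. At the saddle point the reacting atoms form a ring of five atoms: C6, N5 and N9 from the diazo compound, N2 and C4 from the imine. The step drawn here, read from left to right, is a 1,3-dipolar cycloaddition of a diazo compound to an imine.

Let us read the drawing slowly. C6 carries the ester group and the cyano group, and it stays bonded to both. C4 carries two methyl groups. N2 carries a methylene group with a cyano group on it. Two bonds form, C6-C4 and N9-N2. C6-N5 drops to a single bond. C4-N2 drops to a single bond.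

That is what the structures tell us, and now the questions go on the board. How high does the saddle point stand? What reaction energy belongs to the step? And what do other levels give for these same structures?

The saddle point and the minima on both sides are optimised at B3LYP-D3(BJ)/def2-SVP, and we start with that level. For what comes next, the level is B3LYP-D3(BJ)/def2-SVP in the gas phase, the energies are given in electronic energy and a barrier is counted from the separated molecules, unless something else is named. The step carries a barrier that comes to 21.7 kcal/mol in electronic energy above the separated molecules at B3LYP-D3(BJ)/def2-SVP in the gas phase. Beside this barrier we write a reaction energy that comes to -11.9 kcal/mol in electronic energy between the separate, relaxed molecules of the two sides at B3LYP-D3(BJ)/def2-SVP in the gas phase.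

Every other level on our list is a single point on those optimised structures. We take them one at a time, and we start a new column for each.

In the next column the calculation gives a barrier that comes to 25.0 kcal/mol in electronic energy above the separated molecules at PBE0-D3(BJ)/def2-TZVP//B3LYP-D3(BJ)/def2-SVP in the gas phase. Under it goes a reaction energy that comes to -13.1 kcal/mol in electronic energy between the separate, relaxed molecules of the two sides at PBE0-D3(BJ)/def2-TZVP//B3LYP-D3(BJ)/def2-SVP in the gas phase. We mark the shift at the foot of the column: going from B3LYP-D3(BJ)/def2-SVP to PBE0-D3(BJ)/def2-TZVP//B3LYP-D3(BJ)/def2-SVP, in electronic energy in the gas phase, raises the barrier, counted from the separated molecules, by 3.3 kcal/mol.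

In a new column we enter a barrier that comes to 29.3 kcal/mol in electronic energy above the separated molecules at M06-2X/def2-TZVP//B3LYP-D3(BJ)/def2-SVP in the gas phase. The entry beneath it is a reaction energy that comes to -9.1 kcal/mol in electronic energy between the separate, relaxed molecules of the two sides at M06-2X/def2-TZVP//B3LYP-D3(BJ)/def2-SVP in the gas phase. At the foot we note that going from B3LYP-D3(BJ)/def2-SVP to M06-2X/def2-TZVP//B3LYP-D3(BJ)/def2-SVP, in electronic energy in the gas phase, raises the barrier, counted from the separated molecules, by 7.6 kcal/mol.

In the final column on the board the step carries a barrier that comes to 27.3 kcal/mol in electronic energy above the separated molecules at ωB97X-D/6-311+G(d,p)//B3LYP-D3(BJ)/def2-SVP in the gas phase. Its companion entry is a reaction energy that comes to -13.6 kcal/mol in electronic energy between the separate, relaxed molecules of the two sides at ωB97X-D/6-311+G(d,p)//B3LYP-D3(BJ)/def2-SVP in the gas phase. The foot of this column records that going from B3LYP-D3(BJ)/def2-SVP to ωB97X-D/6-311+G(d,p)//B3LYP-D3(BJ)/def2-SVP, in electronic energy in the gas phase, raises the barrier, counted from the separated molecules, by 5.6 kcal/mol.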